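Which groups sit at the reacting atoms as drawn? The reaction is `C[CH:3]=[CH2:8].[H]/N=[C:6](/N)[C:1](=O)O>>[H]/N=[C:6](/N)[CH:3](C)[CH2:8][C:1](=O)O`.

This step is classed by the bonds that change in it: two carbon-carbon bonds form, a carbon-carbon bond breaks and a carbon-carbon double bond becomes a single bond; the other members are steps that start from two molecules, taken from a public data set and computed anew, that share this pattern.

In the steps of one class the same bonds change and the same ones share an atom; the members have at most 10 non-hydrogen atoms.

What are the two molecules? One is propene: C3 and C8 are joined by the double bond, C3 carries a methyl group and one hydrogen, and C8 is a methylene end with two hydrogens. The other has a backbone of only two carbons. C6 carries a doubly bonded imine nitrogen and an amino group. C1 is the carbon of a carboxylic acid group, with its carbonyl oxygen and its hydroxyl group. The single bond C1-C6 links these two carbons.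

Which bonds change, and between which atoms? C1-C6 breaks. C3-C6 forms, joining the methyl-bearing alkene carbon to the carbon with the two nitrogens. C8-C1 forms, joining the methylene end to the acid carbon. C3-C8 drops to a single bond. At the saddle point the reacting atoms C3, C8, C1 and C6 form a ring of four atoms.

What is new in the product? The two molecules have become one open chain. C6 now bears C3 in place of C1, and C1 bears C8 in place of C6.

The two barriers are taken from the separated molecules; one level serves throughout, B3LYP-D3(BJ)/def2-SVP in the gas phase, for geometries and harmonic frequencies too; in this class two molecules meet at the saddle point. No vibration is ever at rest; what all of them keep at absolute zero is the zero-point energy, and its change enters the barrier. This step's barrier: 68.9 kcal/mol in electronic energy, 69.0 kcal/mol with zero-point energy; the correction is +0.1 kcal/mol. In the 186 steps counted for this class the median correction is +0.9 kcal/mol, four in five from +0.1 kcal/mol to +1.5 kcal/mol; this step's correction lies at the lower end of that range. A margin of 0.8 kcal/mol around the electronic barrier plus 0.9 kcal/mol took in at least four in five of these steps: keep it for a further step. Here: 69.8 kcal/mol by the sum, 69.0 kcal/mol by the calculation: 0.8 kcal/mol apart, inside the margin.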